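One drawing lay before the forecaster: `C1COC(/[CH:6]=[CH:4]\[CH2:2][O:9][C:1]#[N:5])O1>>C1COC([C@@H:6]([N:5]=[C:1]=[O:9])[CH:4]=[CH2:2])O1`. The forecaster thought at once that the three-atom cyanate fragment would migrate from one end of the allyl unit to the other.

As drawn, from left to right, this step is a [3,3]-sigmatropic rearrangement of an allylic cyanate or thiocyanate to an isocyanate or isothiocyanate.

What can be read off the drawing? On the left, O9 sits on C2, and C1 links O9 to N5 through a triple bond to nitrogen. C6 is double-bonded to C4 and carries the five-membered dioxolane ring. On the right, N5 sits on C6. N5-C6 forms and O9-C2 breaks. C2-C4 rises to a double bond, and C4-C6 drops to a single bond. C1-O9 rises to a double bond, and N5-C1 is drawn triple on the left and double on the right.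

What would pay for this move? The forecaster reasoned that the isocyanate with its cumulated double bonds should be much more stable than the cyanate. It reasoned that the step would be markedly exothermic and that the transition state should lie early. What would the saddle point look like? It reasoned that the nitrogen would be a good nucleophilic terminus and that the cyanate oxygen would leave readily. The forecaster pictured both partial bonds as still long and open at that point. It expected O9-C2 to be stretched only moderately and expected N5-C6 to stay somewhat longer. And how high would the climb be? The forecaster assumed that the oxygen-bearing carbon at C6 would add little to the barrier of the parent system. The forecaster inferred a figure for the barrier from there.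

What has to be known before any length or height means anything? Whether one saddle point joins the two ends. The path runs in one stage, and the saddle point has a single imaginary frequency of 301i cm-1. Which atoms move in that mode? Of the stretching of the two forming and breaking bonds in the imaginary mode, O9-C2 makes up 55%.

So how long is the breaking bond? The reactant has O9-C2 measuring 1.48 Å at the reactant end of the path, and the optimised saddle point has O9-C2 measuring 2.02 Å at the transition state. The forecast of 1.98 Å for O9-C2 is 0.04 Å shorter than the calculated value and counts as a hit.

The forming bond needs the same check. The product has N5-C6 measuring 1.45 Å at the product end of the path, and the saddle point has N5-C6 measuring 2.47 Å at the transition state. The forecast of 2.15 Å for N5-C6 is 0.32 Å shorter than the calculated value.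

A length needs a second yardstick beside it. Bond orders are Wiberg bond orders in the IAO basis and charges are IAO charges, at B3LYP-D3(BJ)/def2-SVP. On that scale the saddle point has N5-C6 with a bond order of 0.17 at the transition state and O9-C2 with a bond order of 0.35. The cyanate fragment there has C1-O9 with a bond order of 1.52 and N5-C1 with a bond order of 2.38. The allyl part has C2-C4 with a bond order of 1.40 and C4-C6 with a bond order of 1.55.

Has charge moved on the two end atoms of the fragment? The calculation has O9 with a charge of -0.29 e at the reactant end of the path and O9 with a charge of -0.37 e at the transition state. For the other end it has N5 with a charge of -0.34 e at the reactant end of the path and N5 with a charge of -0.42 e at the transition state.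

How far along is each changing bond? N5-C6 stands at 17% of its change in bond order, and O9-C2 stands at 58% of its change in bond order. Along the path O9-C2 changes before N5-C6. On average the two forming and breaking bonds stand at 38% of their change in bond order at the transition state. The blind forecast that the transition state would be early holds: this is an early transition state.

Only now come the heights, and they need a stated basis. Here the level is ωB97M-V/def2-TZVP//B3LYP-D3(BJ)/def2-SVP in the gas phase, energies are told in electronic energy and a barrier is measured from the minimum at the reactant end of the path, save where something else is named. What separates the two ends? The step comes with a -27.0 kcal/mol reaction energy at ωB97M-V/def2-TZVP//B3LYP-D3(BJ)/def2-SVP in the gas phase, in electronic energy, between the minima at the two ends of the path.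

Does a surrounding medium move the climb? At B3LYP-D3(BJ)/def2-SVP, in electronic energy, the SMD (solvation model based on density) continuum model of acetonitrile in place of the gas phase lowers the barrier, counted from the reactant at its lowest located minimum, by 1.9 kcal/mol. At B3LYP-D3(BJ)/def2-SVP, in electronic energy, the SMD (solvation model based on density) continuum model of toluene in place of the gas phase moves the barrier, counted from the reactant at its lowest located minimum, by 1.0 kcal/mol: the two values count as about the same.

One check remains, on the choice of method. With the saddle point and the minima on both sides kept as optimised at B3LYP-D3(BJ)/def2-SVP, the barrier in electronic energy above the minimum at the reactant end of the path in the gas phase comes to 16.7 kcal/mol at B3LYP-D3(BJ)/def2-SVP, 23.4 kcal/mol at M06-2X/def2-TZVP, 19.9 kcal/mol at PBE0-D3(BJ)/def2-SVP, 21.3 kcal/mol at ωB97X-D/def2-TZVP and 20.8 kcal/mol at ωB97M-V/def2-TZVP. The blind forecast of 22.0 kcal/mol for the barrier in electronic energy above the minimum at the reactant end of the path at ωB97M-V/def2-TZVP//B3LYP-D3(BJ)/def2-SVP in the gas phase lies 1.2 kcal/mol over the calculated value and counts as a hit.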